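Student: How high is the barrier of this rearrangement, and what does that number depend on?

Tutor: Start from the drawing, `O=C(C(F)(F)F)/[CH:6]=[CH:5]/[O:9][CH2:8][CH:1]=[CH2:4]>>O=C(C(F)(F)F)[C@@H:6]([CH2:4][CH:1]=[CH2:8])[CH:5]=[O:9]`. The ether oxygen O9 links the methylene carbon C8 of an allyl group to C5. C5 is double-bonded to C6, and C6 carries the trifluoroacetyl group. At the other end of the allyl group stands the terminal carbon C4, joined to C8 through C1. C6-C4 forms and O9-C8 breaks. C5-O9 rises to a double bond, which leaves an aldehyde on C5, and C8-C1 rises to a double bond as well. C6-C5 drops to a single bond, and C1-C4 drops to a single bond. At the transition state the reacting atoms form a ring of six atoms, a chair, with the trifluoroacetyl carbonyl group s-cis to the C6-C5 bond.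

From the structures alone a forecaster reasoned that C6 would take on carbanion-like character at the transition state. It reasoned that the trifluoroacetyl group should stabilise that character, so the barrier was expected to lie below that of the unsubstituted ether. For the reaction energy, the forecaster argued that the reactant should be stabilised by donation from the ether oxygen into the enone, and that this stabilisation would be lost in the product. It therefore expected a release of energy, but less of it than without the substituent.

Now the convention: energies are given in electronic energy at ωB97M-V/def2-TZVP//B3LYP-D3(BJ)/def2-SVP in the gas phase, unless something else is named, and a barrier is counted from the reactant at its lowest located minimum. With that zero, the chair saddle point stands for a 34.2 kcal/mol barrier in electronic energy above the reactant at its lowest located minimum at ωB97M-V/def2-TZVP//B3LYP-D3(BJ)/def2-SVP in the gas phase. On the height of the climb, the blind forecast of 24.0 kcal/mol for the barrier in electronic energy above the reactant at its lowest located minimum at ωB97M-V/def2-TZVP//B3LYP-D3(BJ)/def2-SVP in the gas phase was 10.2 kcal/mol too low. The two sides of the equation are separated by a reaction energy in electronic energy between the separate, relaxed molecules of the two sides at ωB97M-V/def2-TZVP//B3LYP-D3(BJ)/def2-SVP in the gas phase that comes to -8.0 kcal/mol. The blind forecast of -13.0 kcal/mol for the reaction energy in electronic energy between the separate, relaxed molecules of the two sides at ωB97M-V/def2-TZVP//B3LYP-D3(BJ)/def2-SVP in the gas phase was 5.0 kcal/mol too low.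

The starting point of the count can also be moved. Following the path back from the saddle point leads to a minimum of its own, and from there the calculation finds a 33.2 kcal/mol barrier in electronic energy above the minimum at the reactant end of the path at ωB97M-V/def2-TZVP//B3LYP-D3(BJ)/def2-SVP in the gas phase.

Then comes the level of theory: keeping the structures of the saddle point and of the minima on both sides as B3LYP-D3(BJ)/def2-SVP gave them, the barrier in electronic energy above the reactant at its lowest located minimum in the gas phase is 28.8 kcal/mol at B3LYP-D3(BJ)/def2-SVP, 30.3 kcal/mol at B3LYP/6-31G(d), 32.3 kcal/mol at PBE0-D3(BJ)/def2-SVP, 34.6 kcal/mol at ωB97X-D/def2-TZVP and 34.2 kcal/mol at ωB97M-V/def2-TZVP. Against the level of the geometry itself, in electronic energy in the gas phase, the change from B3LYP-D3(BJ)/def2-SVP to B3LYP/6-31G(d)//B3LYP-D3(BJ)/def2-SVP raises the barrier, counted from the reactant at its lowest located minimum, by 1.5 kcal/mol. With another functional, in electronic energy in the gas phase, the change from B3LYP-D3(BJ)/def2-SVP to PBE0-D3(BJ)/def2-SVP//B3LYP-D3(BJ)/def2-SVP raises the barrier, counted from the reactant at its lowest located minimum, by 3.5 kcal/mol. Finally, in electronic energy in the gas phase, the change from B3LYP-D3(BJ)/def2-SVP to ωB97X-D/def2-TZVP//B3LYP-D3(BJ)/def2-SVP raises the barrier, counted from the reactant at its lowest located minimum, by 5.8 kcal/mol.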